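`C#[C:1][CH2:7][C:6](C)(C)[C:5](C)=O`

What does one methyl group on C6 do to a step that takes a molecule apart across a ring of four atoms?

Let us put both reactions on the board. The methyl member is `C#[C:1][CH2:7][C:6](C)(C)[C:5](C)=O>>C[C:6](C)=[CH2:7].C#[C:1][C:5](C)=O`, and the hydrogen member is `C#[C:1][CH2:7][CH:6](C)[C:5](C)=O>>C[CH:6]=[CH2:7].C#[C:1][C:5](C)=O`. Let us read the labels. C5 is the carbonyl carbon, C7 is the methylene carbon between C6 and C1, and C1 is the inner carbon of the triple bond. C5-C1 forms, C6-C5 breaks, C7-C1 breaks, and C6-C7 rises to a double bond. The carbonyl fragment leaves as `C#CC(C)=O` in both members, and the alkene is `C=C(C)C` from the methyl member and `C=CC` from the hydrogen member.

The two members differ at C6 and nowhere else. The methyl member carries a second methyl group there, and the hydrogen member carries a hydrogen in that place. This group stands directly on a reacting atom, one that loses a bond to C5 and gains double-bond character towards C7. We have three things to ask. What happens to the barrier? What happens at C6 in the transition state? And where does each member end?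

We need energies now. The level is ωB97M-V/def2-TZVP//B3LYP-D3(BJ)/def2-SVP in the gas phase and the energies are given in electronic energy, unless something else is named; a barrier is counted from the minimum at the reactant end of the path. In the calculation, going from the hydrogen member to the methyl member raises the barrier in electronic energy above the minimum at the reactant end of the path at ωB97M-V/def2-TZVP//B3LYP-D3(BJ)/def2-SVP in the gas phase by 1.8 kcal/mol, from 92.0 kcal/mol to 93.8 kcal/mol.

Now we look at the two saddle points, one beside the other. The bond orders are of Wiberg's kind, in the IAO basis and the charges are IAO charges, at B3LYP-D3(BJ)/def2-SVP. Along the path, the transition state is central in both members. The group stands on C6, and C6-C5 is the bond to ask about next. How does it compare with the new bond in each member? For the methyl member's saddle point, we find that at the transition state of the methyl member, C6-C5 is less advanced than C5-C1. The other member reads this way: at the transition state of the hydrogen member, C5-C1 is further along than C6-C5. The second breaking bond comes in as well: C7-C1 is further along than C6-C5 at the transition state of the hydrogen member. Setting the members against each other, we see that the two members are about the same in the share of its change in bond order that C5-C1 has made, the share of its change in bond order that C6-C5 has made, the share of its change in bond order that C7-C1 has made, the charge on C5, the charge on C7 and the charge on C1, all at the transition state.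

That leaves C6 itself. What charge does it carry? The charge on C6 at the transition state of the hydrogen member, -0.17 e, is more negative than that at the transition state of the methyl member, -0.03 e.

And where does the path end, with both fragments apart? The reaction energy in electronic energy between the minima at the two ends of the path at ωB97M-V/def2-TZVP//B3LYP-D3(BJ)/def2-SVP in the gas phase for the methyl member, 23.5 kcal/mol, is lower than that for the hydrogen member, 26.7 kcal/mol.

One look back at the barriers closes the board. The methyl member has a barrier for the methyl member of 87.1 kcal/mol in electronic energy above the minimum at the reactant end of the path at B3LYP-D3(BJ)/def2-SVP in the gas phase. The hydrogen member has a barrier for the hydrogen member of 86.7 kcal/mol in electronic energy above the minimum at the reactant end of the path at B3LYP-D3(BJ)/def2-SVP in the gas phase.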